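In `CC[C:3]#[N+:9][CH2-:2].C/[N:1]=[CH:5]/CC(F)(F)F>>CC[C:3]1=[N:9][CH2:2][N:1](C)[C@@H:5]1CC(F)(F)F`, the bonds to be made are C3-C5 and C2-N1, and no bond is broken outright.

The step drawn here, read from left to right, is a 1,3-dipolar cycloaddition of a nitrile ylide to an imine.

The nitrile ylide `CC[C:3]#[N+:9][CH2-:2]` is a chain of three heavy atoms, C3, N9 and C2, with a formal positive charge on N9 and a formal negative charge on C2. C3 carries an ethyl group and is triply bonded to N9, while C2 is a methylene end with two hydrogens. The imine `C/[N:1]=[CH:5]/CC(F)(F)F` has a double bond between C5 and N1. N1 carries a methyl group, and C5 carries one hydrogen and a methylene that bears the trifluoromethyl group.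

On the product side stands `CC[C:3]1=[N:9][CH2:2][N:1](C)[C@@H:5]1CC(F)(F)F`, a neutral molecule with a five-membered ring of three carbons and two nitrogens. The new C3-C5 bond links the carbon with the ethyl group to the carbon with the fluorinated side chain. The new C2-N1 bond gives N1 three single bonds, and C5-N1 drops to a single bond. C3 and N9 are doubly bonded in the product, and both formal charges are gone. C5 is a stereocentre, bonded to N1, C3, one hydrogen and the side chain, and it is drawn with one defined configuration.

The geometries come from B3LYP-D3(BJ)/def2-SVP and stay the same at both levels; electronic energies in the gas phase are used throughout; a reaction energy is the difference between the separate, relaxed molecules of the two sides.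

For this step the calculation gives a reaction energy of -63.1 kcal/mol at B3LYP-D3(BJ)/def2-SVP and of -56.1 kcal/mol at B3LYP-D3(BJ)/def2-TZVP: the reaction energy shifts by +7.0 kcal/mol.

In this class, with 45 steps counted, the shift has its median at +5.9 kcal/mol; +5.2 kcal/mol to +7.0 kcal/mol holds eight of ten; this step is among those counted and lies at the upper end of that span.

For a further step in this class, the reaction energy at B3LYP-D3(BJ)/def2-TZVP is estimated as the one at B3LYP-D3(BJ)/def2-SVP plus 5.9 kcal/mol; 1.1 kcal/mol is the margin, as far as that span reaches from the median; what the margin covers is the shift's spread among the counted steps, not the error of either level.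

On this step: -63.1 kcal/mol plus 5.9 kcal/mol gives -57.2 kcal/mol; at B3LYP-D3(BJ)/def2-TZVP the calculation gives -56.1 kcal/mol; the two values lie 1.1 kcal/mol apart, inside the margin. B3LYP-D3(BJ)/def2-TZVP puts this step's reaction energy too high: on the same geometries ωB97M-V/def2-TZVP gives -67.8 kcal/mol.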